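How close can someone get to this transition state with nothing but the drawn structures?

Let us go through it slowly, and begin with what the forecaster could see, and what not. The forecaster saw the drawn molecules, the bonds that change, the level and the medium, and it saw no number of the calculation. Here is the step it was handed: `C[N:8](C)C.CCC[C@@H:1](C)[Br:4]>>CCC[C@H:1](C)[N+:8](C)(C)C.[Br-:4]`.

The step drawn here, read from left to right, is a Menshutkin reaction (an amine with an alkyl halide).

Partner A is `C[N:8](C)C`, which bears N8, and partner B is `CCC[C@@H:1](C)[Br:4]`, which bears C1 and Br4.

Read the drawing with me. C1 carries a hydrogen, a methyl group, a propyl chain and Br4. That is a secondary carbon. N8 carries three methyl groups and a lone pair. In the product, N8 bears four carbons and a positive charge, and Br4 has left as bromide with a negative charge. N8-C1 forms and C1-Br4 breaks.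

From these structures the forecaster pictured the lone pair of N8 attacking C1 from the side opposite Br4. It reasoned that the two alkyl groups on C1 would stand in the way of that approach and raise the barrier. It mistakenly thought that the three methyl groups on N8 would have to splay out as the nitrogen became tetrahedral and cationic, and that this would add to the cost; in fact the nitrogen is already pyramidal, and its methyl groups, if anything, move slightly closer together. The forecaster assumed that a neutral amine and a neutral bromide would need a good deal of bond formation to nitrogen at the transition state. It expected a clearly stretched carbon-bromine bond and a carbon-nitrogen bond somewhat longer than a full bond. The forecaster judged that each of these costs would show in the barrier, and it concluded that the transition state would be central.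

Now turn to the calculation, beginning with the frontier orbitals of the two partners. The gap from the HOMO of partner B to the LUMO of partner A at B3LYP-D3(BJ)/ma-def2-SVP (with p functions on hydrogen), 7.9 eV, is larger than the gap from the HOMO of partner A to the LUMO of partner B at B3LYP-D3(BJ)/ma-def2-SVP (with p functions on hydrogen), 5.4 eV.

Then the path itself. The path has a single stage, and its saddle point carries a single imaginary frequency of 279i cm-1. For scale, the path has a C1-Br4 distance of 2.04 Å at the reactant end of the path and an N8-C1 distance of 1.55 Å at the product end of the path.

Take the forming bond at the saddle point. The optimised structure has an N8-C1 distance of 2.51 Å at the transition state. The forecast of 2.10 Å for N8-C1 came out 0.41 Å too short.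

Now the breaking bond. The same structure has a C1-Br4 distance of 2.64 Å. The forecast of 2.50 Å for C1-Br4 came out 0.14 Å too short, which counts as a hit.

The three reacting atoms make an angle N8-C1-Br4 of 151° at the transition state.

Energies enter here, and the level is M06-2X/def2-TZVP//B3LYP-D3(BJ)/ma-def2-SVP (with p functions on hydrogen) in a conductor-like polarizable continuum model of acetonitrile and the energies are given in electronic energy, unless something else is named; a barrier is counted from the complex of the two partners; the geometries were optimised in that medium too. Between the two ends, the calculation gives a reaction energy in electronic energy between the minima at the two ends of the path at M06-2X/def2-TZVP//B3LYP-D3(BJ)/ma-def2-SVP (with p functions on hydrogen) in a conductor-like polarizable continuum model of acetonitrile that comes to -24.9 kcal/mol.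

How high is the pass between them? In the calculation, the barrier in electronic energy above the complex of the two partners in a conductor-like polarizable continuum model of acetonitrile, always with the saddle point and the minima on both sides as optimised at B3LYP-D3(BJ)/ma-def2-SVP (with p functions on hydrogen), comes to 10.3 kcal/mol at B3LYP-D3(BJ)/ma-def2-SVP (with p functions on hydrogen), 11.5 kcal/mol at B3LYP-D3(BJ)/def2-TZVP, 16.3 kcal/mol at ωB97M-V/def2-TZVP, 16.2 kcal/mol at ωB97X-D/def2-TZVP and 16.1 kcal/mol at M06-2X/def2-TZVP. The blind forecast of 25.0 kcal/mol for the barrier in electronic energy above the complex of the two partners at M06-2X/def2-TZVP//B3LYP-D3(BJ)/ma-def2-SVP (with p functions on hydrogen) in a conductor-like polarizable continuum model of acetonitrile came out 8.9 kcal/mol too high.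

One question remains: what does the saddle point look like? Bond orders are Wiberg bond orders in the IAO basis and charges are IAO charges, at B3LYP-D3(BJ)/ma-def2-SVP (with p functions on hydrogen). The computed structure has an N8-C1 bond order of 0.21 at the transition state and a C1-Br4 bond order of 0.39. Between the molecules, partner A has given up 0.19 e of charge at the transition state, and partner B has taken up 0.19 e of charge at the transition state.

Measured from one end of the path to the other, N8-C1 has made 23% of its change in bond order at the transition state, and C1-Br4 has made 57% of its change in bond order. On average the two forming and breaking bonds stand at 40% of their change in bond order. The blind forecast that the transition state would be central holds: the saddle point is central.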